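`C[c:1]1[n:6][n:2][n:8](C(F)F)[n:5]1`

What has to break and form among C1, N6, N2, N8 and N5 in `C[c:1]1[n:6][n:2][n:8](C(F)F)[n:5]1>>C[C:1]#[N+:5][N-:8]C(F)F.[N:6]#[N:2]`?

As drawn, from left to right, this step is a loss of dinitrogen from a 2-substituted tetrazole to a nitrile imine.

Which atoms make up the reactant? It is a five-membered ring of one carbon and four nitrogens, running C1, N6, N2, N8, N5 and back to C1.

What sits on that ring? C1 carries a methyl group and N8 a difluoromethyl group.

Which bonds break? C1-N6 breaks and N8-N2 breaks, which frees N6 and N2 as dinitrogen.

What do the two products hold? N2-N6 is drawn as a triple bond in dinitrogen. C1-N5 is drawn as a triple bond in an open chain of C1, N5 and N8, with a formal positive charge on N5 and a formal negative charge on N8.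

A barrier is counted from the reactant at its lowest located minimum; all barriers rest on electronic energies from B3LYP-D3(BJ)/def2-SVP; the geometries are those optimised in the gas phase, and a solvent model enters by single-point energies on them.

For this step a barrier of 35.9 kcal/mol in the gas phase stands beside one of 36.4 kcal/mol in a conductor-like polarizable continuum model of toluene: the change of medium shifts the barrier by +0.5 kcal/mol.

With 274 steps of this class counted, the shift of the barrier has +1.7 kcal/mol as its median and +0.6 kcal/mol to +2.0 kcal/mol as the span of eight in ten; this step belongs to those counted and lies below that span.

As for a further step of this class, the barrier in the gas phase plus 1.7 kcal/mol serves as the estimate of the one in the conductor-like model of toluene; that estimate has a margin of 1.1 kcal/mol, the farthest that the span runs from its median; the margin speaks of the shift alone and leaves open whether the continuum model is right; with 1.1 kcal/mol of margin on 1.7 kcal/mol, eight cases of ten share the sign of the shift, while its size runs from +0.6 kcal/mol to +2.0 kcal/mol.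

For the step at hand, 35.9 kcal/mol plus 1.7 kcal/mol gives 37.6 kcal/mol; the barrier computed in the conductor-like model of toluene is 36.4 kcal/mol, so that 1.2 kcal/mol lies between the two, outside the margin; without the 1.7 kcal/mol of the rule the gap is 0.5 kcal/mol, the smaller of the two: here the 1.7 kcal/mol takes the estimate further off.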